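`C[C@@H:2]1[CH:7]=[C:6](c2cc(F)cc(F)c2)[CH2:9][C:1]1=[O:5]`

C2-C1 and C9-C1 are the two bonds that have to be broken in `C[C@@H:2]1[CH:7]=[C:6](c2cc(F)cc(F)c2)[CH2:9][C:1]1=[O:5]>>C/[CH:2]=[CH:7]\[C:6](c1cc(F)cc(F)c1)=[CH2:9].[C-:1]#[O+:5]`, and no bond has to be made between atoms that start apart. The step drawn here, read from left to right, is a cheletropic loss of carbon monoxide from a cyclic ketone to a diene. The reactant `C[C@@H:2]1[CH:7]=[C:6](c2cc(F)cc(F)c2)[CH2:9][C:1]1=[O:5]` is a ketone whose ring holds five carbon atoms. C1 is its carbonyl carbon, double-bonded to O5 and flanked in the ring by C2 and C9. C2 carries a methyl group and one hydrogen, and it is the one stereocentre of the molecule, drawn with a defined configuration. C9 is a methylene carbon. C7 is bonded to C2, carries one hydrogen, and is joined to C6 by the double bond of the ring. C6 closes the ring to C9 and carries a difluorophenyl group, with its fluorine atoms at the two positions meta to C6. On the product side stand two molecules. One is carbon monoxide `[C-:1]#[O+:5]`, which holds C1 and O5 and is drawn with a triple bond between them, a negative formal charge on C1 and a positive one on O5. The other is the open-chain diene `[CH2:9]=[C:6](/[CH:7]=[CH:2]\C)c1cc(F)cc(F)c1`, whose four-carbon backbone runs C2, C7, C6, C9. In it, C2-C7 rises to a double bond, C6-C9 rises to a double bond, and C7-C6 drops to a single bond. The stereocentre at C2 is gone, and the new C2-C7 double bond is drawn cis, with the methyl group and C6 on the same side. C9 is now a methylene end. By reaction energy is meant the difference between the separate, relaxed molecules of the two sides; the geometries come from B3LYP-D3(BJ)/def2-SVP and stay the same at both levels; the energies are electronic, in the gas phase. At M06-2X/def2-TZVP this step's reaction energy is 25.8 kcal/mol; at ωB97M-V/def2-TZVP it is 27.0 kcal/mol; that is a shift of +1.2 kcal/mol. For this class (454 counted steps), the median shift is +1.8 kcal/mol and eight of ten fall between +1.0 kcal/mol and +2.6 kcal/mol; among those counted, this step lies inside that span. On a further step of the class, the reaction energy at ωB97M-V/def2-TZVP is estimated as the one at M06-2X/def2-TZVP plus 1.8 kcal/mol, with a margin of 0.8 kcal/mol (how far that span reaches from its median); it is the shift's spread that the margin measures: how near either level comes to the true value is another matter. On this step: 25.8 kcal/mol plus 1.8 kcal/mol gives 27.6 kcal/mol, against 27.0 kcal/mol at ωB97M-V/def2-TZVP, a gap of 0.6 kcal/mol, inside the margin.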